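Start with the two bridgehead carbons of `CN(C)C(=O)[C@@]1(C)C[C@:8]2(C)[N:2]=[N:3][C@H:4]1[N:1]=[N:5]2`. C8 carries a methyl group and is bonded to a ring methylene. C4 carries one hydrogen and is bonded to the ring carbon that holds a methyl group and the dimethylamide group, so the amide sits one carbon away from the reacting centre. Three bridges join C8 and C4: the pair N2 and N3, the pair N1 and N5, each with a nitrogen-nitrogen double bond, and the two-carbon bridge.

The step as drawn is `CN(C)C(=O)[C@@]1(C)C[C@:8]2(C)[N:2]=[N:3][C@H:4]1[N:1]=[N:5]2>>CN(C)C(=O)[C@@]1(C)C[C:8](C)=[N:2][N:3]=[CH:4]1.[N:1]#[N:5]`.

The step drawn here, read from left to right, is a retro-Diels-Alder loss of dinitrogen from the bicyclic adduct of an azine and an alkene.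

C8-N5 and N1-C4 break. C8-N2 and C4-N3 gain double-bond character, N3-N2 drops to a single bond, and N5-N1 leaves as the triple bond of dinitrogen. What remains is a six-membered ring with a carbon-nitrogen double bond at each of C8 and C4, and the amide-bearing carbon is untouched.

The forecaster judged that the groups on the bridgeheads should neither block nor strongly assist this loss. It reasoned that both carbon-nitrogen bonds must stretch before the triple bond and the conjugated ring pay anything back. That stretching should set the height of the barrier. The forecaster expected a strongly downhill step because dinitrogen would form and the cage would open.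

How high is the climb from `CN(C)C(=O)[C@@]1(C)C[C@]2(C)N=N[C@H]1N=N2`? What follows is electronic energy at ωB97M-V/def2-TZVP on geometries from B3LYP-D3(BJ)/def2-SVP in the gas phase wherever nothing else is named, with each barrier counted from the reactant at its lowest located minimum. The calculation gives a 12.4 kcal/mol barrier in electronic energy above the reactant at its lowest located minimum at ωB97M-V/def2-TZVP//B3LYP-D3(BJ)/def2-SVP in the gas phase. The blind forecast of 30.0 kcal/mol for the barrier in electronic energy above the reactant at its lowest located minimum at ωB97M-V/def2-TZVP//B3LYP-D3(BJ)/def2-SVP in the gas phase was 17.6 kcal/mol too high.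

Now keep the geometries and change the method. The barrier in electronic energy above the reactant at its lowest located minimum in the gas phase, always with the saddle point and the minima on both sides as optimised at B3LYP-D3(BJ)/def2-SVP, comes to 9.6 kcal/mol at B3LYP-D3(BJ)/def2-SVP, 13.9 kcal/mol at ωB97X-D/def2-SVP, 12.6 kcal/mol at ωB97X-D/def2-TZVP and 12.4 kcal/mol at ωB97M-V/def2-TZVP. Set against the geometry's own method, in electronic energy in the gas phase, the change from B3LYP-D3(BJ)/def2-SVP to ωB97X-D/def2-SVP//B3LYP-D3(BJ)/def2-SVP raises the barrier, counted from the reactant at its lowest located minimum, by 4.3 kcal/mol. On the same footing, in electronic energy in the gas phase, the change from B3LYP-D3(BJ)/def2-SVP to ωB97X-D/def2-TZVP//B3LYP-D3(BJ)/def2-SVP raises the barrier, counted from the reactant at its lowest located minimum, by 3.1 kcal/mol.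

What remains is where the step leads. The path ends with a -43.4 kcal/mol reaction energy in electronic energy between the minima at the two ends of the path at ωB97M-V/def2-TZVP//B3LYP-D3(BJ)/def2-SVP in the gas phase. The same path shows a -41.3 kcal/mol reaction energy in electronic energy between the minima at the two ends of the path at B3LYP-D3(BJ)/def2-SVP in the gas phase. The separated products give a -40.6 kcal/mol reaction energy in electronic energy between the separate, relaxed molecules of the two sides at ωB97M-V/def2-TZVP//B3LYP-D3(BJ)/def2-SVP in the gas phase. The blind forecast of -47.0 kcal/mol for the reaction energy in electronic energy between the separate, relaxed molecules of the two sides at ωB97M-V/def2-TZVP//B3LYP-D3(BJ)/def2-SVP in the gas phase was 6.4 kcal/mol too low.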